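In `CC(C)[C@@H:6](C(=O)N(C)C)[C:9](=O)[N:5]=[N+:7]=[N-:8]` the groups around the reacting atoms can be read off directly. C6 bears a hydrogen, an isopropyl group and a dimethylamide group, attached through that group's carbonyl carbon, and its fourth bond goes to C9. C6 is a stereocentre. C9 is a second carbonyl carbon: it has a doubly bonded oxygen, and its remaining single bond goes to N5. N5, N7 and N8 make up the azide chain, drawn with a double bond between each neighbouring pair, a formal positive charge on N7 and a formal negative charge on N8. The plain structure of this single reactant is `CC(C)[C@H](C(=O)N=[N+]=[N-])C(=O)N(C)C`.

The step as drawn is `CC(C)[C@@H:6](C(=O)N(C)C)[C:9](=O)[N:5]=[N+:7]=[N-:8]>>CC(C)[C@@H:6](C(=O)N(C)C)[N:5]=[C:9]=O.[N:7]#[N:8]`. One molecule goes in and two come out. C6-N5 forms, C6-C9 breaks and N5-N7 breaks, so C6 exchanges a carbon partner for a nitrogen partner. C9-N5 rises to a double bond, and C9 keeps its oxygen, which leaves C9 in the middle of a chain of two double bonds. N7 and N8 depart as dinitrogen, `N#N`, drawn with a triple bond between them.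

The organic product is the isocyanate `CC(C)[C@H:6]([N:5]=[C:9]=O)C(=O)N(C)C`. Its isocyanate nitrogen is N5, now attached directly to C6, and the carbon of the isocyanate is C9. The hydrogen, the isopropyl group and the dimethylamide group all stay on C6, and the amide carbonyl and its two methyl groups are drawn unchanged on both sides of the arrow. C6 remains a stereocentre in the product, drawn with N5 in the position that C9 had in the reactant.

As drawn, this reaction is a Curtius rearrangement; a card of that class is counted over 34 such reactions that we have computed ourselves, each with a path that joins its two ends; all of them start from an acyl azide in which a secondary carbon shifts (Curtius); of this reaction the same holds, and the card was counted without it. At ωB97M-V/def2-TZVP//B3LYP-D3(BJ)/def2-SVP in the gas phase, all energies are electronic; a barrier counts from the minimum at the reactant end of the path. On the card the middle eight tenths of the barriers run from 25.7 kcal/mol to 29.6 kcal/mol, around a median of 26.5 kcal/mol: that median is the estimate for this reaction. With each member left out in turn, the median of the others misses its barrier by 1.1 kcal/mol on the mean and comes within two kcal/mol for 79% of them. Calculated, this reaction's barrier is 28.8 kcal/mol. Against the card's middle eight tenths this barrier lies inside the span. The estimate came out 2.3 kcal/mol too low, a miss larger than the card's mean error of 1.1 kcal/mol. At the saddle point, for C6-N5 eight of ten of the card's reactions have 2.19 Å to 2.26 Å; their median, the estimate, is 2.20 Å, and the calculation gives 2.21 Å, 0.01 Å from it; for C6-C9 eight of ten of the card's reactions have 1.60 Å to 1.64 Å; their median, the estimate, is 1.60 Å, and the calculation gives 1.62 Å, 0.02 Å from it; for N5-N7 eight of ten of the card's reactions have 1.75 Å to 1.81 Å; their median, the estimate, is 1.79 Å, and the calculation gives 1.81 Å, 0.02 Å from it. Judged by how far the bond changes have come, the transition state is early.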